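`CC(=O)c1ccc([C:7]2=[C:8](Cl)[C:2](=[O:4])[C:1](=[O:5])[O:9]2)cc1>>CC(=O)c1ccc([C:7]([C:8](Cl)=[C:2]=[O:4])=[O:9])cc1.[C-:1]#[O+:5]`

`Cl[C:8]1=[C:7](Oc2ccccc2)[O:9][C:1](=[O:5])[C:2]1=[O:4]>>[O+:5]#[C-:1].Cl[C:8]([C:7](Oc1ccccc1)=[O:9])=[C:2]=[O:4]`

The pair shown is made of two reactions of a single class: each time, from left to right as drawn, a loss of carbon monoxide from a furan-2,3-dione to an alpha-oxoketene.

The single change between the two structures is the group on C7: the 4-acetylphenyl member carries a 4-acetylphenyl group, joined to C7 through a carbon of its benzene ring, and the phenoxy member carries a phenoxy group, joined to C7 through its oxygen atom. On the left-hand side of each reaction stands one molecule with a five-membered ring made of O9, C1, C2, C8 and C7. In that ring C7 and C8 share a double bond, C8 bears a chlorine atom, and C1 and C2 carry the oxygen atoms O5 and O4. On the right-hand side stand two molecules: carbon monoxide, made of C1 and O5, and an open-chain alpha-oxoketene with the atom sequence O9, C7, C8, C2, O4. For both reactions, O9-C1 and C1-C2 are gone, and the ring is gone with them. The right-hand side joins no new pair of atoms. O9-C7 rises to a double bond, C2-C8 rises to a double bond, and C1-O5 rises to a triple bond. C8-C7 drops to a single bond. The changed group is bonded to C7 on both sides of each reaction. C7 is itself an atom whose bonds change, and it stands next to O9, one end of the broken O9-C1.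

Reactants and products keep the structures optimised at B3LYP-D3(BJ)/def2-SVP, where their harmonic frequencies are computed as well; the level B3LYP-D3(BJ)/def2-SVP and the gas phase are common to the four reaction energies; lower means further towards the negative; at 1.0 kcal/mol or less apart, two reaction energies are too close to call; for both members the reaction energy is taken between the separate, relaxed molecules of the two sides, right-hand side less left-hand side; a molecule's zero-point-corrected energy takes in, beside the electronic energy, the energy that its harmonic vibrations keep at absolute zero.

Taken in electronic energy, the reaction energy is 28.8 kcal/mol in the 4-acetylphenyl member's case and 13.4 kcal/mol in the phenoxy member's; the difference comes to 15.4 kcal/mol, and the lower value belongs to the phenoxy member.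

For the reaction energy in the zero-point-corrected energy the calculation returns 24.6 kcal/mol for the 4-acetylphenyl member and 9.5 kcal/mol for the phenoxy member; the two differ by 15.1 kcal/mol, with the phenoxy member the lower.

On paper, the phenoxy member's reaction forwards and the 4-acetylphenyl member's backwards add up to an exchange, whose energy is the phenoxy member's reaction energy less the 4-acetylphenyl member's.

From electronic energy to the zero-point-corrected energy, -4.2 kcal/mol is the shift of the 4-acetylphenyl member's reaction energy and -3.9 kcal/mol that of the phenoxy member's: the difference goes from -15.4 kcal/mol to -15.1 kcal/mol, a change of 0.3 kcal/mol.

From 281 reactions of this class 387 pairs were formed and counted: signs aside, the median is 4.3 kcal/mol for a reaction energy's shift and 0.1 kcal/mol for a difference's change, and 0.2 kcal/mol bounds the change in eight pairs out of ten; a lower member is named in electronic energy in 227 pairs; in the zero-point-corrected energy that member stays lower in 222, gives way in none, and the call is too close in 5; this pair was itself counted for the class.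

If a further pair from the class is to be judged, take the difference as it stands in electronic energy and use that value in the zero-point-corrected energy: eight pairs out of ten stay within 0.2 kcal/mol; of the 227 ranked pairs the ranking survives in 222; for a single reaction energy the median shift is 4.3 kcal/mol: at least twice a difference's 0.1 kcal/mol; agreement between the two settings is counted; the accuracy of the harmonic treatment is a separate matter.

Carried over unchanged, this pair's difference would be off by 0.3 kcal/mol, outside the 0.2 kcal/mol allowed; and the phenoxy member keeps the lower reaction energy from electronic energy to the zero-point-corrected energy.

How often such an estimate holds was counted on some computed cases of the class; for further cases it may hold less often.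

The electronic reaction energies are better taken from ωB97M-V/def2-TZVP, which on the same geometries gives +20.1 kcal/mol for the 4-acetylphenyl member and +6.8 kcal/mol for the phenoxy member.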